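`c1cc(-c2ccoc2)[n:9][c:8]([N:1]=[N+:3]=[N-:2])c1>>c1cc(-c2ccoc2)[n:9]2[n:2][n:3][n:1][c:8]2c1`

`CC(=O)c1ccc[c:8]([N:1]=[N+:3]=[N-:2])[n:9]1>>CC(=O)c1ccc[c:8]2[n:1][n:3][n:2][n:9]12`

As drawn, from left to right, either reaction is an azide-tetrazole ring closure.

The 3-furyl member and the acetyl member share one core: a pyridine ring with ring nitrogen N9 and, on the neighbouring ring carbon C8, an azide chain running from N1 on C8 through the central N3 to the terminal N2. Formal charges in the chain: plus on N3, minus on N2. The reacting atoms are the same in both members. The terminal N2 bonds to the ring nitrogen N9: one bond forms, N9-N2, and as drawn none breaks. C8-N1 gains double-bond character. N9 ends with three bonds, to N2, to C8 and to its other ring neighbour.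

That other neighbour is the site of the changed group. It is an unlabelled ring carbon with no reacting bond of its own, next to N9, an atom that gains a bond. In the 3-furyl member it carries a five-membered ring with one oxygen, joined through a ring carbon; in the acetyl member, a carbonyl carbon bearing a methyl. Each product is neutral, with no formal charges: a five-membered ring of N9, N2, N3, N1 and C8, fused to the six-membered ring through C8 and N9.

The numbers compared are barriers at B3LYP-D3(BJ)/def2-SVP in the gas phase; no structure is optimised anew for the other kind of energy: geometries and harmonic frequencies are those of B3LYP-D3(BJ)/def2-SVP; the two barriers have one kind of zero: the reactant at its lowest located minimum; no lower barrier is named where the two lie within 1.0 kcal/mol; for the free energies every molecule counts as an ideal gas at 1 atm and 298.15 K.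

The 3-furyl member comes to a barrier of 19.6 kcal/mol in electronic energy, the acetyl member to one of 21.3 kcal/mol: the 3-furyl member has the lower one, by 1.7 kcal/mol.

The 3-furyl member's barrier stands at 20.1 kcal/mol and the acetyl member's at 21.9 kcal/mol in free energy: the two lie 1.8 kcal/mol apart, and the 3-furyl member has the lower barrier.

With the change of the kind of energy the 3-furyl member's barrier moves by +0.5 kcal/mol and the acetyl member's by +0.6 kcal/mol; the gap, the acetyl member's barrier less the 3-furyl member's, goes from +1.7 kcal/mol to +1.8 kcal/mol: a move of 0.1 kcal/mol.

Across 424 counted pairs of 368 reactions in this class, 0.3 kcal/mol is the median size of a barrier's move and 0.1 kcal/mol that of a gap's; eight of ten gaps move by 0.3 kcal/mol or less; counted over the 82 pairs whose gap is called in electronic energy: the same order in free energy in 79, the other order in none, too close to call in 3; this pair is among those counted.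

With a further pair of the class in view, the gap in free energy is estimated as the gap in electronic energy, plus or minus 0.3 kcal/mol in eight cases of ten; a barrier by itself moves by 0.3 kcal/mol in the median, at least twice as far as a gap (0.1 kcal/mol); these numbers leave aside how near the harmonic treatment comes to the truth.

For this pair the gap's move is 0.1 kcal/mol: within the 0.3 kcal/mol of eight in ten; the pair's order holds: the 3-furyl member has the lower barrier in electronic energy and in free energy.

How often such an estimate holds was counted on some computed cases of the class; for further cases it may hold less often.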